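Two molecules meet here, and the groups on their reacting atoms can be read straight off the drawing. In the diene `C/[CH:7]=[CH:4]/[CH:8]=[CH:5]/Cl` the end carbon C7 carries a methyl group and the other end carbon, C5, carries a chlorine, with C4 and C8 between them. In the aldehyde `Fc1ccccc1C[CH:6]=[O:9]` the carbonyl carbon C6 carries a hydrogen and a benzyl group with a fluorine ortho to the methylene, and O9 is the carbonyl oxygen.

Which end of the diene meets which end of the carbonyl group? Two bonds form on every path, and the atoms can pair in two ways. Paths 3 and 4 make C5-C6 and C7-O9, as in `C/[CH:7]=[CH:4]/[CH:8]=[CH:5]/Cl.Fc1ccccc1C[CH:6]=[O:9]>>C[C@@H:7]1[CH:4]=[CH:8][C@H:5](Cl)[C@H:6](Cc2ccccc2F)[O:9]1`. Paths 1 and 2 make C7-C6 and C5-O9, as in `C/[CH:7]=[CH:4]/[CH:8]=[CH:5]/Cl.Fc1ccccc1C[CH:6]=[O:9]>>C[C@H:7]1[CH:4]=[CH:8][C@@H:5](Cl)[O:9][C@H:6]1Cc1ccccc1F`. On those two paths chlorine and O9 end up on the same carbon, C5. In every product C4-C8 rises to a double bond, while C7-C4, C8-C5 and C6-O9 each drop to a single bond.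

What tells the two paths of a pair apart? At every transition state the reacting atoms form a ring of six atoms. Paths 3 and 1 go by the name endo, paths 4 and 2 by the name exo.

What would one expect from the structures alone? The forecaster reasoned that C6 would be the electrophilic atom of the carbonyl group and that the carbon-carbon bond would form ahead of the carbon-oxygen bond. The forecaster reasoned that positive charge would then gather on the diene end still unbonded. The forecaster expected that a bond at C7 would leave that charge on C5, where the chlorine lone pairs could donate into it. The forecaster judged that paths 1 and 2 should therefore have lower barriers than paths 3 and 4. The forecaster judged that each exo path should lie below its endo partner, since the exo arrangement would keep the benzyl group away from the diene.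

Unless the sentence names something else, read every energy as electronic energy at ωB97M-V/def2-TZVP on geometries from B3LYP-D3(BJ)/def2-SVP in the gas phase and every barrier as measured from the separated molecules.

As for the four barriers, the blind forecast that the barriers would rise in the order path 2, path 1, path 4 and path 3 does not hold: in rising order of the barrier in electronic energy above the separated molecules at ωB97M-V/def2-TZVP//B3LYP-D3(BJ)/def2-SVP in the gas phase: path 4, 21.1 kcal/mol, and path 3, 21.8 kcal/mol, about the same; path 2, 23.7 kcal/mol, and path 1, 24.7 kcal/mol, about the same.

How do the two paths with the C5-C6 pairing compare? The barrier in electronic energy above the separated molecules at ωB97M-V/def2-TZVP//B3LYP-D3(BJ)/def2-SVP in the gas phase of path 3 and that of path 4 lie 0.7 kcal/mol apart, which counts as about the same, and path 4 and path 3 lie too close to name a winner.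

And the two exo paths across the two pairings? Here the barrier in electronic energy above the separated molecules at ωB97M-V/def2-TZVP//B3LYP-D3(BJ)/def2-SVP in the gas phase of path 4 lies 2.6 kcal/mol below that of path 2. Over all four paths the calculation gives a range of 3.6 kcal/mol between the lowest and the highest value of the barrier in electronic energy above the separated molecules at ωB97M-V/def2-TZVP//B3LYP-D3(BJ)/def2-SVP in the gas phase in the series.

How far have the new bonds come at the four transition states? By bond order is meant the Wiberg bond order in the IAO basis, at B3LYP-D3(BJ)/def2-SVP. The transition state is central in all four paths.

The new bonds of the endo structure with the C5-C6 pairing measure 2.04 Å for C5-C6 and 2.00 Å for C7-O9 at the transition state of path 3. There C5-C6 has made 48% of its change in bond order, and C7-O9 has made 38% of its change in bond order.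

The endo structure with the other pairing comes to 2.00 Å for C7-C6 and 2.03 Å for C5-O9 at the transition state of path 1. Here C7-C6 has made 50% of its change in bond order, and C5-O9 has made 31% of its change in bond order. At the transition state of path 1, C5-O9 is less advanced than C7-C6.

Its exo partner has 2.04 Å for C7-C6 and 2.01 Å for C5-O9 at the transition state of path 2. In this structure C7-C6 has made 49% of its change in bond order, and C5-O9 has made 34% of its change in bond order.

The remaining structure has 2.07 Å for C5-C6 and 2.02 Å for C7-O9 at the transition state of path 4. Then C5-C6 has made 47% of its change in bond order, and C7-O9 has made 37% of its change in bond order.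

Now the four products. In rising order of the reaction energy in electronic energy between the separate, relaxed molecules of the two sides at ωB97M-V/def2-TZVP//B3LYP-D3(BJ)/def2-SVP in the gas phase: path 2, -32.4 kcal/mol; path 3, -30.9 kcal/mol; path 4, -29.7 kcal/mol; path 1, -27.9 kcal/mol.

Does the reaction energy go along with the barrier here?

Among the four paths, in two of the four pairs that differ in both, the lower barrier in electronic energy above the separated molecules at ωB97M-V/def2-TZVP//B3LYP-D3(BJ)/def2-SVP in the gas phase goes with the lower reaction energy between the separate, relaxed molecules of the two sides, in the other two with the higher: the two do not go one way together.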